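`C[C:5](/[CH:4]=[N:7]/c1ccc(C2OCCO2)cc1)=[N+:6]=[N-:9]`

A: C5 carries a methyl group and the diazo unit, with N6 in the middle under its formal plus charge and N9 at the end under its formal minus charge. Next to C5 stands C4, which bears one hydrogen and a double bond to the imine nitrogen N7. N7 carries a benzene ring with a dioxolane at its para position. The reaction as drawn is `C[C:5](/[CH:4]=[N:7]/c1ccc(C2OCCO2)cc1)=[N+:6]=[N-:9]>>C[c:5]1[cH:4][n:7](-c2ccc(C3OCCO3)cc2)[n:9][n:6]1`.

B: Which two atoms meet?

A: N9 and N7, the two ends of the chain N9, N6, C5, C4, N7. So N7-N9 forms, and the chain closes on itself.

B: Which atoms make up the ring, going round it?

A: C5, C4, N7, N9 and N6, in that order, with N6 joined back to C5.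

B: Does anything leave or break?

A: Reactant and product are isomers, and no bond breaks as drawn. The methyl group stays on C5, the hydrogen stays on C4 and the aryl group stays on N7.

B: And the bonds inside the chain?

A: The reactant draws N7-C4 and N6-N9 as double bonds and C4-C5 as a single bond. The product draws all three inside the ring.

B: What is the product, then?

A: A triazole: a five-membered ring of two carbons and three nitrogens in a row, with the formal charges of the diazo unit gone. The dioxolane keeps all its bonds.

B: How high is the climb to the saddle point that closes N7-N9?

A: Each number in a solvent rests on single points at the gas-phase geometries, in electronic energy at B3LYP-D3(BJ)/def2-SVP, and is set against the gas phase; the barrier is counted from the minimum at the reactant end of the path; up to 0.5 kcal/mol counts as about the same. For this ring closure the calculation gives a barrier of 6.6 kcal/mol in the gas phase.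

B: The conductor-like model raises the barrier by 0.8 kcal/mol in acetonitrile and raises it by 0.5 kcal/mol in toluene: the second counts as about the same as in the gas phase.

A: SMD raises the barrier by 0.2 kcal/mol in acetonitrile and lowers it by 0.2 kcal/mol in toluene: both count as about the same as in the gas phase.

B: The two continuum models part most for toluene: SMD gives a barrier 0.7 kcal/mol lower than the conductor-like model.

A: By charge is meant the IAO charge. The labelled atoms are the imine carbon C4, the diazo carbon C5, the diazo nitrogens N6 and N9 and the imine nitrogen N7; at them N7-N9 forms, C4-C5 gains double-bond character, N7-C4 and C5-N6 drop to single bonds and the bond order of N6-N9 goes down. Signs aside, the labelled atoms bear 0.24 e less charge at the transition state than at the reactant end of the path. Of every 100 steps computed alike whose labelled atoms bear over 0.10 e less charge, signs aside, at the transition state, acetonitrile in the conductor-like model lowers the barrier in 31, leaves it about the same in 36 and raises it in 33: this step is one of the 33 with the higher barrier; in SMD acetonitrile leaves this step's barrier about the same.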